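In the diene `[CH2:3]=[CH:8]/[CH:5]=[CH:6]/SC` a methylthio group sits on C6, while the other end, C3, is an unsubstituted methylene. In the alkene `[CH2:1]=[CH:2]C(=O)N(C)C` the dimethylamide group sits on C2, and C1 is again a plain methylene end. The product `CS[C@@H:6]1[CH:5]=[CH:8][CH2:3][CH2:1][C@H:2]1C(=O)N(C)C` is a six-membered ring. C3-C1 forms and C6-C2 forms. C8-C5 rises to a double bond, whereas C3-C8, C5-C6 and C1-C2 each drop to a single bond. The carbon that bears sulfur and the carbon that bears the amide end up as neighbours. The saddle point treated is the exo one, with the amide carbonyl s-cis to the C1-C2 double bond, and its reacting atoms form a ring of six.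

The forecaster reasoned that the sulfur group pushes electrons into the diene. It reasoned that the amide pulls only weakly, since its nitrogen feeds back into the carbonyl. The electronic match was therefore expected to be middling, and the exo path was expected to cost somewhat more than an endo one. The forecaster argued that trading two pi bonds for two sigma bonds should release much energy.

For the energies, barriers are counted from the separated molecules; unless something else is named they are given in electronic energy, in the gas phase, at ωB97M-V/def2-TZVP//B3LYP-D3(BJ)/def2-SVP. The climb to the saddle point comes out as a 12.9 kcal/mol barrier in electronic energy above the separated molecules at ωB97M-V/def2-TZVP//B3LYP-D3(BJ)/def2-SVP in the gas phase. On this height, the blind forecast of 20.0 kcal/mol for the barrier in electronic energy above the separated molecules at ωB97M-V/def2-TZVP//B3LYP-D3(BJ)/def2-SVP in the gas phase was 7.1 kcal/mol too high. The calculation finds a reaction energy in electronic energy between the separate, relaxed molecules of the two sides at ωB97M-V/def2-TZVP//B3LYP-D3(BJ)/def2-SVP in the gas phase that comes to -47.0 kcal/mol. The blind forecast of -38.0 kcal/mol for the reaction energy in electronic energy between the separate, relaxed molecules of the two sides at ωB97M-V/def2-TZVP//B3LYP-D3(BJ)/def2-SVP in the gas phase was 9.0 kcal/mol too high.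

The same saddle point carries other numbers in other kinds of energy. With zero-point energy included there is a 15.3 kcal/mol barrier in electronic energy with zero-point energy above the separated molecules at ωB97M-V/def2-TZVP//B3LYP-D3(BJ)/def2-SVP in the gas phase. Next comes a 14.2 kcal/mol barrier in enthalpy above the separated molecules at ωB97M-V/def2-TZVP//B3LYP-D3(BJ)/def2-SVP in the gas phase. The harmonic treatment yields a 30.1 kcal/mol barrier in free energy (harmonic, 1 atm) above the separated molecules at ωB97M-V/def2-TZVP//B3LYP-D3(BJ)/def2-SVP in the gas phase. In the treatment of low modes after Grimme, the entropy of each vibration lies between that of a harmonic oscillator and that of a free rotor, closer to the rotor the softer the vibration, while zero-point energy and enthalpy stay harmonic. Treated so, the step has a 30.1 kcal/mol barrier in free energy (low modes after Grimme, 1 atm) above the separated molecules at ωB97M-V/def2-TZVP//B3LYP-D3(BJ)/def2-SVP in the gas phase. At the other standard state it has a 28.2 kcal/mol barrier in free energy (low modes after Grimme, 1 M) above the separated molecules at ωB97M-V/def2-TZVP//B3LYP-D3(BJ)/def2-SVP in the gas phase.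

Now the level of theory, on unchanged geometries: the barrier in electronic energy above the separated molecules in the gas phase, always with the saddle point and the minima on both sides as optimised at B3LYP-D3(BJ)/def2-SVP, comes to 5.2 kcal/mol at B3LYP-D3(BJ)/def2-SVP, 7.1 kcal/mol at PBE0-D3(BJ)/def2-TZVP, 9.6 kcal/mol at ωB97X-D/def2-SVP and 12.9 kcal/mol at ωB97M-V/def2-TZVP. Against the geometry's own level, going from B3LYP-D3(BJ)/def2-SVP to PBE0-D3(BJ)/def2-TZVP//B3LYP-D3(BJ)/def2-SVP, in electronic energy in the gas phase, raises the barrier, counted from the separated molecules, by 1.9 kcal/mol. Likewise, going from B3LYP-D3(BJ)/def2-SVP to ωB97X-D/def2-SVP//B3LYP-D3(BJ)/def2-SVP, in electronic energy in the gas phase, raises the barrier, counted from the separated molecules, by 4.4 kcal/mol. The medium comes at the end: going from the gas phase to a conductor-like polarizable continuum model of toluene at B3LYP-D3(BJ)/def2-SVP, in electronic energy, raises the barrier, counted from the separated molecules, by 1.7 kcal/mol. For the second continuum, going from the gas phase to a conductor-like polarizable continuum model of acetonitrile at B3LYP-D3(BJ)/def2-SVP, in electronic energy, raises the barrier, counted from the separated molecules, by 3.2 kcal/mol.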